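`C[CH2:3][OH:7].CC[C:9](C(F)F)=[O:2]>>C[CH:3]=[O:7].CC[C@H:9](C(F)F)[OH:2]`

`C[CH2:3][OH:7].COc1ccccc1[C:9](C(F)F)=[O:2]>>C[CH:3]=[O:7].COc1ccccc1[C@H:9](C(F)F)[OH:2]`

Read from left to right, both reactions drawn here are of one class: each is an uncatalysed transfer of two hydrogens from an alcohol to a carbonyl group.

The single change between the two structures is the group on C9: an ethyl group in the ethyl member, a 2-methoxyphenyl group in the 2-methoxyphenyl member. C9 is the carbonyl carbon of the ketone, and the changed group sits directly on it, on an atom that gains a bond. In the 2-methoxyphenyl group, the methoxy group stands on the ring carbon next to the one bonded to C9. The other substituent on C9 is a difluoromethyl group in both members, and O2 is the carbonyl oxygen. The partner is ethanol in both, with H3 on C3 and H7 on O7.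

The bond changes are the same in both members. H3 passes from C3 to C9: H3-C9 forms and H3-C3 breaks. H7 passes from O7 to O2: H7-O2 forms and O7-H7 breaks. C3-O7 rises to a double bond, and C9-O2 drops to a single bond. Ethanol ends as acetaldehyde, with C3 as its carbonyl carbon and O7 as its carbonyl oxygen. The ketone ends as a secondary alcohol: C9 bears the former H3, the hydroxyl group made of O2 and the former H7, the difluoromethyl group and the changed group, and it is drawn with a defined configuration in each product.

The zero of both barriers is the separated molecules; a gap is called only where it is larger than 1.0 kcal/mol; both levels use one set of geometries, optimised at B3LYP-D3(BJ)/def2-SVP; every barrier below is an electronic energy in the gas phase.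

At B3LYP-D3(BJ)/def2-SVP one finds a barrier of 19.0 kcal/mol for the ethyl member and of 15.9 kcal/mol for the 2-methoxyphenyl member; the 2-methoxyphenyl member's is the lower by 3.1 kcal/mol.

The ethyl member's barrier stands at 28.3 kcal/mol and the 2-methoxyphenyl member's at 24.6 kcal/mol at ωB97M-V/def2-TZVP; the 2-methoxyphenyl member's is the lower by 3.7 kcal/mol.

The barriers move by +9.3 kcal/mol for the ethyl member and by +8.7 kcal/mol for the 2-methoxyphenyl member between B3LYP-D3(BJ)/def2-SVP and ωB97M-V/def2-TZVP; with its sign, as the 2-methoxyphenyl member's barrier less the ethyl member's, the gap reads -3.1 kcal/mol and then -3.7 kcal/mol: a move of 0.6 kcal/mol.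

For the 251 pairs counted in this class, which 227 reactions make up, the median size of a barrier's move is 9.1 kcal/mol, that of a gap's move 0.4 kcal/mol; 0.8 kcal/mol or less is the move of eight gaps in ten; among the 135 pairs with a called gap at B3LYP-D3(BJ)/def2-SVP the order is the same at ωB97M-V/def2-TZVP for 100, the other way round for none and too close to call for 35; this pair is among those counted.

For a further pair of this class, the gap at B3LYP-D3(BJ)/def2-SVP stands for the gap at ωB97M-V/def2-TZVP, give or take 0.8 kcal/mol in eight cases of ten; a single barrier is another matter: its median move, 9.1 kcal/mol, is at least twice the gap's, 0.4 kcal/mol; what is counted is what the change of level does to a pair's gap, not the error of either level.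

Worked on this pair: a move of 0.6 kcal/mol, within the allowance of 0.8 kcal/mol; and the order stands: the lower barrier is the 2-methoxyphenyl member's at B3LYP-D3(BJ)/def2-SVP and at ωB97M-V/def2-TZVP.

How often such an estimate holds was counted on some computed cases of the class; for further cases it may hold less often.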